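`c1cncc([C@@H:9]([CH:5]=[CH2:7])[O:4][C:6]#[N:8])c1`

Notes to self, straight from the drawing. C9 is a stereocentre, drawn with one configuration, and it carries one hydrogen, a pyridine ring bound through the ring carbon meta to the ring nitrogen, a vinyl group made up of C5 and C7, and the oxygen O4. C5 bears one hydrogen and C7, the terminal methylene of the vinyl group, bears two. O4 is bound to C6, and C6 is triple-bonded to N8, which carries nothing else. The pyridine ring stays out of the bond changes. As drawn: `c1cncc([C@@H:9]([CH:5]=[CH2:7])[O:4][C:6]#[N:8])c1>>c1cncc(/[CH:9]=[CH:5]/[CH2:7][N:8]=[C:6]=[O:4])c1`. The step drawn here, read from left to right, is a [3,3]-sigmatropic rearrangement of an allylic cyanate or thiocyanate to an isocyanate or isothiocyanate.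

Now the bonds, taken in two sets. On the heteroatom side, N8-C7 forms and O4-C9 breaks. In the same step C6-O4 rises to a double bond, and N8-C6 drops from a triple to a double bond. On the carbon side, C9-C5 rises to a double bond and C5-C7 drops to a single bond. At the saddle point the reacting atoms form a ring of six atoms: C9, O4, C6, N8, C7 and C5.

What is new in `[O:4]=[C:6]=[N:8][CH2:7]/[CH:5]=[CH:9]/c1cccnc1`: the stereocentre is gone, and C9 is now an alkene carbon bearing the pyridine ring and one hydrogen, with the alkene drawn E. C7 is a methylene bound to N8, and O4 is a terminal oxygen on C6, which sits between O4 and N8 with a double bond to each.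

Electronic energies in the gas phase, barriers from the reactant at its lowest located minimum; both levels on geometries from B3LYP-D3(BJ)/def2-SVP. At M06-2X/def2-TZVP this step's barrier is 16.5 kcal/mol, at ωB97M-V/def2-TZVP 14.8 kcal/mol: a move by -1.7 kcal/mol. Of its class 165 steps are computed alike: for them that move has a median of -2.2 kcal/mol, and eight of ten lie between -2.8 kcal/mol and -1.1 kcal/mol: this step lies inside that span. For a next step of this class computed alike: add the class's median to the barrier at M06-2X/def2-TZVP and allow for 1.1 kcal/mol: so near the sum came to the barrier at ωB97M-V/def2-TZVP in eight of ten or more of these steps. Held against this step: the sum, 14.3 kcal/mol, lies 0.5 kcal/mol from the barrier at ωB97M-V/def2-TZVP, 14.8 kcal/mol: inside the allowance.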